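Next to the nitrogen of the amine stands a carbon carrying a methyl group, and beside that carbon an alkene carbon; the partner is formaldehyde: `[O:4]=[CH2:9].C=[C:3](C)[CH:6](C)[NH2:5]>>[H]/[N:5]=[CH:6]\C.C=[C:3](C)[CH2:9][OH:4]`. A carbon-carbon bond forms, a hydrogen-oxygen bond forms, a carbon-carbon bond breaks, a hydrogen-nitrogen bond breaks, a carbon-nitrogen single bond becomes a double bond and a carbon-oxygen double bond becomes a single bond: this pattern the step shares with the other members of its class, steps that start from two molecules, all from a public data set, all recomputed at one level. The sorting looks at the changing bonds and at which of them share an atom, at nothing beyond in the molecules; the members hold up to 10 non-hydrogen atoms. Formaldehyde brings the carbonyl pair C9 and O4, and C9 bears two hydrogens. The other molecule is a primary amine on a branched carbon chain. N5 carries two hydrogens, one of them named H5, and is bonded to C6. C6 bears a methyl group and one hydrogen. Its remaining neighbour is C3, an alkene carbon with a methyl group of its own and a double bond to an unlabelled methylene end. In the step, C9-C3 forms and O4-H5 forms, while C3-C6 breaks and H5-N5 breaks. C6-N5 rises to a double bond and C9-O4 drops to a single bond. C3-C6 is the single bond joining the alkene carbon to the carbon that bears the nitrogen, so the amine comes apart into two fragments. At the saddle point the reacting atoms form a ring of six atoms. Two molecules come out. One is the imine of acetaldehyde, with one hydrogen on N5 and a methyl group and one hydrogen on C6. The other is an allylic alcohol, in which O4 bears the former H5 and C3 now bears C9 as its carbon neighbour.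

The two barriers are taken from the separated molecules; one level serves throughout, B3LYP-D3(BJ)/def2-SVP, for geometries and harmonic frequencies too; free energies are for ideal gases at 1 atm each, 298.15 K; in this class two molecules meet at the saddle point. Zero-point energy, thermal enthalpy and entropy all change on the way up; the first two changes, and minus the temperature times the third, make the electronic barrier a free energy of activation. This step's barrier is 39.2 kcal/mol in electronic energy and 51.5 kcal/mol in free energy: a correction of +12.3 kcal/mol. Taken alone the entropy term amounts to +12.9 kcal/mol; joining two freely moving molecules into one unit at the saddle point trades translation and rotation for vibration. 92 steps of the class are counted: their median correction is +11.3 kcal/mol, and four of five run from +9.6 kcal/mol to +12.6 kcal/mol; this step's correction lies inside that range. For a further step of the class: its electronic barrier plus 11.3 kcal/mol, margin 1.7 kcal/mol: enough in at least four of five counted steps. The rule's answer for this step is 50.5 kcal/mol, the calculated barrier 51.5 kcal/mol; they part by 1.0 kcal/mol: inside the margin. B3LYP-D3(BJ)/def2-SVP puts this step's electronic barrier too low: on the same geometries ωB97M-V/def2-TZVP gives 51.0 kcal/mol.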